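As drawn, the step `CO[c:9]1[cH:8][cH:4]o[cH:3]1.Clc1cccc(C[CH:2]=[O:1])c1>>CO[C:9]1=[CH:8][C@@H:4]2O[C@H:3]1[C@H:2](Cc1cccc(Cl)c1)[O:1]2` puts a methoxy group on C9 of a five-membered furan ring, with C3 and C8 as the ring neighbours of that carbon. C3 and C4 each carry one hydrogen and each stand next to the ring oxygen, and C8 lies between C9 and C4. In the second molecule, the aldehyde carbon C2 carries one hydrogen, the double bond to O1 and a methylene group, and that methylene group bears a benzene ring with one chlorine on it.

Two bonds form: C3-C2 and C4-O1. C9-C8 rises to a double bond, while C2-O1, C3-C9 and C8-C4 each drop to a single bond. The old ring oxygen stays bonded to C3 and C4.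

The step drawn here, read from left to right, is a hetero-Diels-Alder reaction of a diene with a heterodienophile.

At the transition state the reacting atoms form a ring of six atoms, and the path is the endo one. How high does that saddle point lie? What number stands for it once zero-point energy, enthalpy, free energy, the treatment of low modes or the standard state replaces the bare electronic energy? And what becomes of it on the same geometries at other levels?

Unless the sentence names something else, read every energy as electronic energy at ωB97M-V/def2-TZVP on geometries from B3LYP-D3(BJ)/def2-SVP in the gas phase and every barrier as measured from the separated molecules. The calculation gives the step a 17.6 kcal/mol barrier above the separated molecules, in electronic energy at ωB97M-V/def2-TZVP//B3LYP-D3(BJ)/def2-SVP in the gas phase.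

Zero-point energy is the first addition to the bare electronic energy, and with it the step has a 19.6 kcal/mol barrier above the separated molecules, in electronic energy with zero-point energy at ωB97M-V/def2-TZVP//B3LYP-D3(BJ)/def2-SVP in the gas phase. Enthalpy comes next, as an 18.8 kcal/mol barrier above the separated molecules, in enthalpy at ωB97M-V/def2-TZVP//B3LYP-D3(BJ)/def2-SVP in the gas phase.

The free energy of activation is the difference in free energy between the transition state and the reactants at a stated temperature and standard state. For this step the figure is a 34.2 kcal/mol barrier above the separated molecules, in free energy (harmonic, 1 atm) at ωB97M-V/def2-TZVP//B3LYP-D3(BJ)/def2-SVP in the gas phase. A separate treatment of the low modes brings a 34.6 kcal/mol barrier above the separated molecules, in free energy (low modes after Grimme, 1 atm) at ωB97M-V/def2-TZVP//B3LYP-D3(BJ)/def2-SVP in the gas phase. Changing the standard state gives a 32.3 kcal/mol barrier above the separated molecules, in free energy (harmonic, 1 M) at ωB97M-V/def2-TZVP//B3LYP-D3(BJ)/def2-SVP in the gas phase. With the low-mode treatment at that standard state, the figure is a 32.7 kcal/mol barrier above the separated molecules, in free energy (low modes after Grimme, 1 M) at ωB97M-V/def2-TZVP//B3LYP-D3(BJ)/def2-SVP in the gas phase.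

Now the geometries stay fixed while the electronic level changes. The barrier in electronic energy above the separated molecules in the gas phase, always with the saddle point and the minima on both sides as optimised at B3LYP-D3(BJ)/def2-SVP, comes to 15.0 kcal/mol at B3LYP-D3(BJ)/def2-SVP, 13.7 kcal/mol at B3LYP-D3(BJ)/6-31G(d), 15.2 kcal/mol at M06-2X/6-31G(d) and 17.6 kcal/mol at ωB97M-V/def2-TZVP. With B3LYP-D3(BJ)/def2-SVP as the reference, B3LYP-D3(BJ)/6-31G(d)//B3LYP-D3(BJ)/def2-SVP gives a barrier, counted from the separated molecules, that is 1.3 kcal/mol lower, in electronic energy in the gas phase. In the same comparison, with B3LYP-D3(BJ)/def2-SVP as the reference, M06-2X/6-31G(d)//B3LYP-D3(BJ)/def2-SVP moves the barrier, counted from the separated molecules, by no more than 0.2 kcal/mol, in electronic energy in the gas phase: the two values count as about the same.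

Where does the step lead? The path has a reaction energy that comes to 4.6 kcal/mol between the minima at the two ends of the path, in electronic energy at B3LYP-D3(BJ)/def2-SVP in the gas phase. The step has a reaction energy that comes to -1.9 kcal/mol between the minima at the two ends of the path, in electronic energy at ωB97M-V/def2-TZVP//B3LYP-D3(BJ)/def2-SVP in the gas phase.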